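How do the two molecules in `N#CC[C:3]#[N+:4][S-:2].C[C:1](C)=[N:6]CC#N>>C[C:1]1(C)[S:2][N:4]=[C:3](CC#N)[N:6]1CC#N` join up, and what does that cost?

Start with the bonds. C3-N6 forms and S2-C1 forms, and each new bond joins one molecule to the other. Nothing is drawn as breaking outright: N6-C1 drops to a single bond, and C3-N4, drawn triple on the left, is drawn double on the right. The step drawn here, read from left to right, is a 1,3-dipolar cycloaddition of a nitrile sulfide to an imine. Partner A is `N#CC[C:3]#[N+:4][S-:2]`, which bears S2, C3 and N4, and partner B is `C[C:1](C)=[N:6]CC#N`, which bears C1 and N6.

Now look at what sits around those atoms. In partner A, N4 stands between C3 and S2, with a formal positive charge on N4 and a formal negative charge on S2, and C3 carries a methylene bearing a cyano group. In partner B, C1 carries two methyl groups, and N6 carries a methylene bearing a cyano group. The drawn product holds a five-membered ring.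

Several questions are open. Do the two new bonds grow at one pace? Which partner gives electrons? What does it cost to bend each partner into shape? And how high is the climb?

Take the geometry. At the saddle point the optimised structure has lengths of 1.97 Å for C3-N6 and 3.08 Å for S2-C1 at the transition state. The product end of the path has C3-N6 at 1.39 Å at the product end of the path and S2-C1 at 1.88 Å.

A word on terms: the charges are IAO charges and the bond orders are of Wiberg's kind, in the IAO basis, at B3LYP-D3(BJ)/def2-SVP. Now the matter of pace. C3-N6 has covered 32% of the way to its product bond order at the transition state, and S2-C1 has covered 13% of the way to its product bond order. C3-N6 is further along than S2-C1 at the transition state. On average the two forming bonds stand at 23% of their change in bond order at the transition state, and the saddle point is early. And the bonds that lose order? The same structure has a C3-N4 bond order of 2.17 at the transition state and an N6-C1 bond order of 1.67.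

Next, the electrons. Partner B has given up 0.18 e of charge at the transition state, and partner A has taken up 0.18 e of charge at the transition state. Within partner B, N6 carries a charge of -0.32 e on N6 at the reactant end of the path and a charge of -0.23 e on N6 at the transition state.

Energies come next: barriers are counted from the complex of the two partners; unless something else is named they are given in enthalpy, in the gas phase, at ωB97M-V/def2-TZVP//B3LYP-D3(BJ)/def2-SVP. For the bending of the two partners, the electronic distortion energy of partner B at B3LYP-D3(BJ)/def2-SVP in the gas phase, 2.8 kcal/mol, is smaller than that of partner A, 16.0 kcal/mol. Against that cost stands an electronic interaction energy of -25.8 kcal/mol between the two distorted partners at the transition state at B3LYP-D3(BJ)/def2-SVP in the gas phase.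

How high is the climb, then? The calculation gives a 10.8 kcal/mol barrier in enthalpy above the complex of the two partners at ωB97M-V/def2-TZVP//B3LYP-D3(BJ)/def2-SVP in the gas phase. And where does the step end? It ends with a reaction energy of -34.6 kcal/mol in enthalpy between the minima at the two ends of the path at ωB97M-V/def2-TZVP//B3LYP-D3(BJ)/def2-SVP in the gas phase.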